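How far does the barrier of the step below differ from level to level, and what height does it have at each?

The ring of atoms in which the bonds change is a ring of five atoms at the saddle point, and the drawn reaction `COC[N:5]=[N+:3]=[N-:7].N#C[C:6](C#N)=[CH2:4]>>COC[N:5]1[N:3]=[N:7][CH2:4][C:6]1(C#N)C#N` names its members: N5, N3, N7, C4 and C6. The step drawn here, read from left to right, is a 1,3-dipolar cycloaddition of an azide to an alkene.

The azide `COC[N:5]=[N+:3]=[N-:7]` carries a methoxymethyl group on N5, and its chain of three nitrogens runs from N5 through N3 to N7. The alkene `[CH2:4]=[C:6](C#N)C#N` has a methylene end, C4, and a second end, C6, that bears two cyano groups. The product `COC[N:5]1[N:3]=[N:7][CH2:4][C:6]1(C#N)C#N` shows which bonds must change. Two bonds form: N5-C6 joins the nitrogen with the methoxymethyl group to the carbon with the cyano groups, and N7-C4 joins the end nitrogen to the methylene carbon. N5-N3 drops to a single bond, and C6-C4 drops to a single bond. The methoxymethyl group stays on N5, and both cyano groups stay on C6.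

The geometry comes from B3LYP-D3(BJ)/def2-SVP: the saddle point and the minima on both sides were optimised at that level, and every other level here is a single point on those structures. What does going from that level to each of the others do to the barrier? What height does the barrier have at each level? And what is the reaction energy at each?

Unless the sentence names something else, read every energy as electronic energy at B3LYP-D3(BJ)/def2-SVP in the gas phase and every barrier as measured from the separated molecules.

The shifts come level by level, one basis set after the other and then one functional after the other. First, in electronic energy in the gas phase, the change from B3LYP-D3(BJ)/def2-SVP to B3LYP/6-31G(d)//B3LYP-D3(BJ)/def2-SVP raises the barrier, counted from the separated molecules, by 6.8 kcal/mol (this shift includes the effect of dropping the dispersion correction). Next, in electronic energy in the gas phase, the change from B3LYP-D3(BJ)/def2-SVP to B3LYP/def2-SVP//B3LYP-D3(BJ)/def2-SVP raises the barrier, counted from the separated molecules, by 7.4 kcal/mol. Then, in electronic energy in the gas phase, the change from B3LYP-D3(BJ)/def2-SVP to PBE0-D3(BJ)/def2-TZVP//B3LYP-D3(BJ)/def2-SVP raises the barrier, counted from the separated molecules, by 2.0 kcal/mol. Last, in electronic energy in the gas phase, the change from B3LYP-D3(BJ)/def2-SVP to ωB97X-D/def2-TZVP//B3LYP-D3(BJ)/def2-SVP raises the barrier, counted from the separated molecules, by 8.2 kcal/mol.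

Now the heights themselves, in the same order, with the geometry's own level at the head. In the calculation, one set of structures, the saddle point and the minima on both sides as optimised at B3LYP-D3(BJ)/def2-SVP, gives a barrier in electronic energy above the separated molecules in the gas phase of 11.2 kcal/mol at B3LYP-D3(BJ)/def2-SVP, 18.0 kcal/mol at B3LYP/6-31G(d), 18.6 kcal/mol at B3LYP/def2-SVP, 13.2 kcal/mol at PBE0-D3(BJ)/def2-TZVP and 19.4 kcal/mol at ωB97X-D/def2-TZVP.

The step runs from two separate molecules to one product, and the last question concerns the energy between those two ends. The calculation puts the step at a -20.1 kcal/mol reaction energy in electronic energy between the separate, relaxed molecules of the two sides at B3LYP-D3(BJ)/def2-SVP in the gas phase. Next in the same order comes a -13.1 kcal/mol reaction energy in electronic energy between the separate, relaxed molecules of the two sides at B3LYP/6-31G(d)//B3LYP-D3(BJ)/def2-SVP in the gas phase. After it stands a -12.2 kcal/mol reaction energy in electronic energy between the separate, relaxed molecules of the two sides at B3LYP/def2-SVP//B3LYP-D3(BJ)/def2-SVP in the gas phase. The fourth entry is a -22.4 kcal/mol reaction energy in electronic energy between the separate, relaxed molecules of the two sides at PBE0-D3(BJ)/def2-TZVP//B3LYP-D3(BJ)/def2-SVP in the gas phase. The order closes with a -19.9 kcal/mol reaction energy in electronic energy between the separate, relaxed molecules of the two sides at ωB97X-D/def2-TZVP//B3LYP-D3(BJ)/def2-SVP in the gas phase.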